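Start with the ring of six reacting atoms at the saddle point, the ring in which the bonds change, and read it off the reaction as drawn: `CO[c:2]1[cH:9][cH:4]o[cH:7]1.COC[CH:1]=[O:3]>>COC[C@H:1]1[C@H:4]2O[C@H:7]([C:2](OC)=[CH:9]2)[O:3]1`. The step drawn here, read from left to right, is a hetero-Diels-Alder reaction of a diene with a heterodienophile. Which atoms make up that ring? Going round, they are C1, O3, C7, C2, C9 and C4, and the ring at the saddle point is exo, with methoxymethyl as the reference group. What are the two molecules? The diene is `CO[c:2]1[cH:9][cH:4]o[cH:7]1`, a furan whose ring oxygen joins C4 and C7 and whose methoxy group stands on C2. The heterodienophile is `COC[CH:1]=[O:3]`, methoxyacetaldehyde, in which C1 bears one hydrogen and the methoxymethyl group and is double-bonded to O3. Which bonds change? C4-C1 forms and C7-O3 forms. C1-O3 drops to a single bond, as do C4-C9 and C2-C7, while C9-C2 rises to a double bond. The product is `COC[C@@H:1]1[O:3][C@@H:7]2O[C@H:4]1[CH:9]=[C:2]2OC`, a bicycle with a new six-membered ring, bridged between C4 and C7 by the furan oxygen; C7 now bears two oxygens, and C4 bears C1. In this class two molecules meet at the saddle point; level, geometries and harmonic frequencies: B3LYP-D3(BJ)/def2-SVP, gas phase; both barriers count from the separated molecules. The energy that vibrations keep at absolute zero, the zero-point energy, differs between starting point and saddle point: that difference is added to the electronic barrier. The electronic barrier of this step, 20.9 kcal/mol, becomes 22.7 kcal/mol with zero-point energy: the correction amounts to +1.8 kcal/mol. Four in five of 630 counted steps of the class show a correction from +1.4 kcal/mol to +2.5 kcal/mol, median +2.0 kcal/mol; this step's correction lies inside that range. An estimate for a further step of the class: its electronic barrier and 2.0 kcal/mol on top, give or take 0.6 kcal/mol; at least four counted steps in five bear that out. Applied here the rule yields 22.9 kcal/mol, the calculation 22.7 kcal/mol; that leaves 0.2 kcal/mol, which is inside the margin.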